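Start with the ring of atoms in which the bonds change: at the saddle point of `[CH2:2]=[N+:6]=[N-:9].CS[C:3]1=[CH:4]C(=O)C=CC1=O>>CS[C@@:3]12C(=O)C=CC(=O)[C@@H:4]1[CH2:2][N:6]=[N:9]2` the reacting atoms form a ring of five atoms, C2, N6, N9, C3 and C4. As drawn, from left to right, this step is a 1,3-dipolar cycloaddition of a diazo compound to an alkene.

Read the drawing as you read any reaction scheme. The first partner is a chain of three heavy atoms, with C2 at the end that carries two hydrogens, N6 in the middle with a plus charge and N9 at the other end with a minus charge. The second partner is a six-membered carbon ring with two ketone groups. A methylthio group stands on C3, and C4 carries a hydrogen; these two atoms are joined by a double bond. Two bonds form, C2-C4 and N9-C3. C4-C3 drops to a single bond. C2-N6 drops to a single bond as well. In the product, C3 carries sulfur, N9, C4 and a ketone carbon.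

A barrier taken from a paper always comes with a level attached, and here one saddle point can be read at four of them. The saddle point and the minima on both sides were optimised at B3LYP-D3(BJ)/def2-SVP. Every other level here is a single point on those geometries: the structures stay put and only the energy is worked out anew. How high is the barrier at the geometry's own level? What becomes of it at each other level? And what about the energy of the whole step? Unless something else is named, an energy here is an electronic energy at B3LYP-D3(BJ)/def2-SVP in the gas phase and a barrier is counted from the separated molecules.

The first level to try is M06-2X/6-31G(d). In electronic energy in the gas phase, the change from B3LYP-D3(BJ)/def2-SVP to M06-2X/6-31G(d)//B3LYP-D3(BJ)/def2-SVP moves the barrier, counted from the separated molecules, by 0.8 kcal/mol: the two values count as about the same. Next comes M06-2X/def2-TZVP, with the same functional on another basis set. In electronic energy in the gas phase, the change from B3LYP-D3(BJ)/def2-SVP to M06-2X/def2-TZVP//B3LYP-D3(BJ)/def2-SVP raises the barrier, counted from the separated molecules, by 4.7 kcal/mol. The third level, ωB97X-D/6-311+G(d,p), brings another functional and another basis set. In electronic energy in the gas phase, the change from B3LYP-D3(BJ)/def2-SVP to ωB97X-D/6-311+G(d,p)//B3LYP-D3(BJ)/def2-SVP raises the barrier, counted from the separated molecules, by 2.6 kcal/mol.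

Now the barriers themselves, in the same order. The climb to the saddle point starts out as a 5.1 kcal/mol barrier at B3LYP-D3(BJ)/def2-SVP in the gas phase, in electronic energy, above the separated molecules. The first single point returns a 5.9 kcal/mol barrier at M06-2X/6-31G(d)//B3LYP-D3(BJ)/def2-SVP in the gas phase, in electronic energy, above the separated molecules. The second single point has a 9.8 kcal/mol barrier at M06-2X/def2-TZVP//B3LYP-D3(BJ)/def2-SVP in the gas phase, in electronic energy, above the separated molecules. The third brings a 7.7 kcal/mol barrier at ωB97X-D/6-311+G(d,p)//B3LYP-D3(BJ)/def2-SVP in the gas phase, in electronic energy, above the separated molecules.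

Now the whole step, from the two partners to the product with its new C2-C4 and N9-C3 bonds. The geometry's own level gives a reaction energy of -25.7 kcal/mol at B3LYP-D3(BJ)/def2-SVP in the gas phase, in electronic energy, between the separate, relaxed molecules of the two sides. The first single point returns a reaction energy of -35.1 kcal/mol at M06-2X/6-31G(d)//B3LYP-D3(BJ)/def2-SVP in the gas phase, in electronic energy, between the separate, relaxed molecules of the two sides. The second single point has a reaction energy of -27.6 kcal/mol at M06-2X/def2-TZVP//B3LYP-D3(BJ)/def2-SVP in the gas phase, in electronic energy, between the separate, relaxed molecules of the two sides. The third brings a reaction energy of -32.0 kcal/mol at ωB97X-D/6-311+G(d,p)//B3LYP-D3(BJ)/def2-SVP in the gas phase, in electronic energy, between the separate, relaxed molecules of the two sides.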